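In `Cl/[C:4]([CH3:6])=[CH:9]/[CH:8]=[O:1]>>Cl[C:4](=[CH2:6])/[CH:9]=[CH:8]\[OH:1]`, H6-O1 forms and H6-C6 breaks. The step drawn here, read from left to right, is a [1,5] sigmatropic shift of hydrogen from a methyl group, cis to the carbonyl group, to the oxygen of an enone or enal, giving a dienol. The reactant `[CH3:6]/[C:4](Cl)=[CH:9]\[CH:8]=[O:1]` is an enal: a four-carbon chain with the aldehyde carbon C8 double-bonded to O1, joined through C9 to C4. C4 bears the chlorine and the methyl carbon C6, while C8 and C9 each carry one hydrogen. H6 passes from C6 to O1. C6-C4 rises to a double bond, C9-C8 rises to a double bond, C4-C9 drops to a single bond, and C8-O1 drops to a single bond. The product `[CH2:6]=[C:4](Cl)/[CH:9]=[CH:8]\[OH:1]` is a dienol with a hydroxyl group on C8, a methylene end at C6, and C4 and O1 cis across C9-C8. The level is B3LYP-D3(BJ)/def2-SVP throughout, and the kind of energy is electronic; the structures are the gas-phase ones throughout, and a solvent model is laid on them in single-point calculations; each barrier stands above the reactant at its lowest located minimum. This step has a barrier of 27.5 kcal/mol in the gas phase and one of 28.3 kcal/mol in a conductor-like polarizable continuum model of acetonitrile, and the shift is +0.8 kcal/mol. Among the steps counted for the class, 169 in all, the shift of the barrier has +1.1 kcal/mol as its median and +0.7 kcal/mol to +1.5 kcal/mol as the span of eight in ten; this step is one of the counted; it lies within that span. When a further step of the class is taken up, the estimate of the barrier in the conductor-like model of acetonitrile is the value in the gas phase plus 1.1 kcal/mol, in most cases within 0.4 kcal/mol (so far does the span reach from its median); the margin takes up the spread of the shift: how near a continuum model comes to a real solvent is another matter. Taking this step as the case, 27.5 kcal/mol plus 1.1 kcal/mol is 28.6 kcal/mol, while the conductor-like model of acetonitrile gives 28.3 kcal/mol, a distance of 0.3 kcal/mol, inside the margin; had nothing been added, 0.8 kcal/mol would lie between the two.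

How often such an estimate holds was counted on some computed cases of the class; for further cases it may hold less often.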